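`C[C:1]#[N+:3][S-:4].C[C:9](C)=[CH:6]CC#N`

What happens to the barrier of this ring closure when the group on C6 changes from cyanomethyl to oxazol-2-yl?

Start with what the drawing shows: `C[C:1]#[N+:3][S-:4].C[C:9](C)=[CH:6]CC#N>>C[C:1]1=[N:3][S:4][C@H:6](CC#N)[C:9]1(C)C`. In `C[C:1]#[N+:3][S-:4]`, C1 carries a methyl group and N3 links C1 to S4. In the alkene `C[C:9](C)=[CH:6]CC#N`, C9 bears two methyl groups and C6 bears a hydrogen and the cyanomethyl group. C1-C9 forms, S4-C6 forms, C1-N3 drops from a triple to a double bond, and C9-C6 drops to a single bond. The second alkene is `CC(C)=Cc1ncco1`, and it gives `CC1=NS[C@H](c2ncco2)C1(C)C`.

The change therefore sits directly on C6, an atom that gains a bond. In the cyanomethyl member, a saturated carbon stands between C6 and the cyano group. In the oxazol-2-yl member, the ring is joined straight to C6.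

The forecaster reasoned that the saturated carbon would insulate the cyano group from the double bond. It reasoned that the oxazol-2-yl ring would conjugate with the double bond and make the alkene a better acceptor. The forecaster expected the ring to delocalize the electron imbalance developing at C6 in the transition state. It judged that this gain would outweigh the conjugation lost from the alkene. The forecaster concluded that the oxazol-2-yl member would have the lower barrier by a moderate margin.

The level is ωB97M-V/def2-TZVP//B3LYP-D3(BJ)/def2-SVP in the gas phase and the energies are given in electronic energy, unless something else is named; a barrier is counted from the separated molecules. The blind forecast that the oxazol-2-yl member would have the lower barrier does not hold: the barrier in electronic energy above the separated molecules at ωB97M-V/def2-TZVP//B3LYP-D3(BJ)/def2-SVP in the gas phase for the oxazol-2-yl member, 13.3 kcal/mol, is higher than that for the cyanomethyl member, 12.2 kcal/mol. Turning to the gap, the blind forecast of 2.5 kcal/mol for the gap by which the oxazol-2-yl member would lie below the other, both barriers taken in electronic energy above the separated molecules at ωB97M-V/def2-TZVP//B3LYP-D3(BJ)/def2-SVP in the gas phase, came out 3.6 kcal/mol too large. Set side by side, the barrier in electronic energy above the separated molecules at ωB97M-V/def2-TZVP//B3LYP-D3(BJ)/def2-SVP in the gas phase of the oxazol-2-yl member lies 1.1 kcal/mol above that of the cyanomethyl member.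

Now look at the transition states themselves. By bond order is meant the Wiberg bond order in the IAO basis, at B3LYP-D3(BJ)/def2-SVP. The varied group stands at one end of S4-C6, and C1-C9 forms at the neighbouring atom, C9. How far has each bond come? The two members are about the same in the mean share of their change in bond order that the two forming bonds have made, the share of its change in bond order that C1-C9 has made and the share of its change in bond order that S4-C6 has made, all at the transition state.

Where on the path does the saddle point sit? The transition state is early in both members.

How evenly do the two bonds form? The synchronicity at the transition state of the cyanomethyl member, 0.97, is larger than that at the transition state of the oxazol-2-yl member, 0.84.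

Then comes the end of the step, the closed ring. The reaction energy in electronic energy between the separate, relaxed molecules of the two sides at ωB97M-V/def2-TZVP//B3LYP-D3(BJ)/def2-SVP in the gas phase for the cyanomethyl member, -49.2 kcal/mol, is lower than that for the oxazol-2-yl member, -44.6 kcal/mol.

One further pair of barriers remains to set beside these. The barrier in electronic energy above the separated molecules at B3LYP-D3(BJ)/def2-SVP in the gas phase for the cyanomethyl member, 7.2 kcal/mol, and that for the oxazol-2-yl member, 7.8 kcal/mol, are about the same.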